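In `O=c1o[cH:7][cH:6][cH:9][cH:1]1` the ring carbonyl carbon is bonded to C1 and to the ring oxygen, the ring oxygen carries C7, and C6 and C9 complete the ring between C7 and C1. In `CC(=O)N[CH:8]=[CH2:4]` the nitrogen of the acetamido group sits on C8, and C4 is the bare methylene end of the double bond. The reaction as drawn is `O=c1o[cH:7][cH:6][cH:9][cH:1]1.CC(=O)N[CH:8]=[CH2:4]>>CC(=O)N[C@@H:8]1[C@H:1]2C(=O)O[C@H:7]([CH:6]=[CH:9]2)[CH2:4]1`. Two bonds form, C1-C8 and C7-C4. The carbon beside the carbonyl thus joins the nitrogen-bearing carbon, the carbon beside the ring oxygen joins the methylene end, and C9-C6 rises to a double bond, while C4-C8, C1-C9 and C6-C7 drop to single bonds.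

As drawn, from left to right, this step is a Diels-Alder reaction of a 2-pyrone with an alkene.

The forecaster reasoned that the ring carbonyl would withdraw electrons from the diene and that the amide nitrogen would supply them to the alkene. That pairing should narrow the gap between the interacting orbitals and so ease the barrier. Against this, the ring would give up delocalization across the lactone, and the alkene would give up its conjugation with nitrogen; both losses should hold the barrier up. The conversion of pi bonds into sigma bonds should release energy, while the bicyclic lactone and the lost delocalization of the diene should give some of it back.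

For the numbers, unless something else is named, an energy here is an electronic energy at ωB97M-V/def2-TZVP on geometries from B3LYP-D3(BJ)/def2-SVP in the gas phase and a barrier is counted from the separated molecules. The calculation finds a 20.8 kcal/mol barrier at ωB97M-V/def2-TZVP//B3LYP-D3(BJ)/def2-SVP in the gas phase, in electronic energy, above the separated molecules. The blind forecast of 22.0 kcal/mol for the barrier in electronic energy above the separated molecules at ωB97M-V/def2-TZVP//B3LYP-D3(BJ)/def2-SVP in the gas phase proved 1.2 kcal/mol too high, which counts as a hit.

Zero-point energy is the first term to enter, with a 22.4 kcal/mol barrier at ωB97M-V/def2-TZVP//B3LYP-D3(BJ)/def2-SVP in the gas phase, in electronic energy with zero-point energy, above the separated molecules. Enthalpy comes next, with a 21.6 kcal/mol barrier at ωB97M-V/def2-TZVP//B3LYP-D3(BJ)/def2-SVP in the gas phase, in enthalpy, above the separated molecules. At B3LYP-D3(BJ)/def2-SVP in the gas phase, enthalpy in place of electronic energy moves the barrier, counted from the separated molecules, by 0.8 kcal/mol: the two values count as about the same.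

Free energy is the next kind, and the same saddle point stands at a 36.0 kcal/mol barrier at ωB97M-V/def2-TZVP//B3LYP-D3(BJ)/def2-SVP in the gas phase, in free energy (harmonic, 1 atm), above the separated molecules. At B3LYP-D3(BJ)/def2-SVP in the gas phase, free energy (harmonic, 1 atm) in place of electronic energy raises the barrier, counted from the separated molecules, by 15.2 kcal/mol. Treating the low modes after Grimme gives a 36.5 kcal/mol barrier at ωB97M-V/def2-TZVP//B3LYP-D3(BJ)/def2-SVP in the gas phase, in free energy (low modes after Grimme, 1 atm), above the separated molecules.

The standard state fixes the concentration or pressure at which each species is taken to be present when a free energy is quoted, and for dissolved species that reference is a fixed molar concentration. On that footing the harmonic treatment gives a 34.2 kcal/mol barrier at ωB97M-V/def2-TZVP//B3LYP-D3(BJ)/def2-SVP in the gas phase, in free energy (harmonic, 1 M), above the separated molecules. The low-mode treatment gives a 34.6 kcal/mol barrier at ωB97M-V/def2-TZVP//B3LYP-D3(BJ)/def2-SVP in the gas phase, in free energy (low modes after Grimme, 1 M), above the separated molecules.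

The path ends at a reaction energy of -19.5 kcal/mol at ωB97M-V/def2-TZVP//B3LYP-D3(BJ)/def2-SVP in the gas phase, in electronic energy, between the minima at the two ends of the path. Its two ends also carry a reaction energy of -11.8 kcal/mol at B3LYP-D3(BJ)/def2-SVP in the gas phase, in electronic energy, between the minima at the two ends of the path. The relaxed molecules give a reaction energy of -27.6 kcal/mol at ωB97M-V/def2-TZVP//B3LYP-D3(BJ)/def2-SVP in the gas phase, in electronic energy, between the separate, relaxed molecules of the two sides. The blind forecast of -18.0 kcal/mol for the reaction energy in electronic energy between the separate, relaxed molecules of the two sides at ωB97M-V/def2-TZVP//B3LYP-D3(BJ)/def2-SVP in the gas phase proved 9.6 kcal/mol too high.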